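In `CC(C)(C)[C:3](=[CH2:6])[CH-:4][N+:5]#[C:2]C>>CC(C)(C)[C:3]1=[CH:4][N:5]=[C:2](C)[CH2:6]1` the bond to be made is C2-C6, and the bonds to be rebuilt around it are C4-C3, C2-N5 and C3-C6, while none of the drawn links is broken outright.

The step drawn here, read from left to right, is a 1,5-electrocyclisation of a C-vinyl nitrile ylide.

The reactant `[CH2:6]=[C:3]([CH-:4][N+:5]#[C:2]C)C(C)(C)C` is one neutral open-chain molecule that carries two formal charges, a minus on C4 and a plus on N5. The reacting atoms form an unbranched chain of five, in the sequence C6, C3, C4, N5, C2. C6 is a terminal methylene carbon, joined to C3 by a double bond. C3 bears a tert-butyl group, the one substituent it has outside the chain. C4 carries one hydrogen and the minus charge, and it has single bonds to C3 and to N5. N5 bears the plus charge and is joined to C2 by a triple bond. C2 bears a methyl group. The two ends of the chain, C2 and C6, share no bond in the reactant.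

C2-C6 forms and links these two ends, so a five-membered ring closes, made up of C2, C6, C3, C4 and N5. C3-C6 drops to a single bond. C4-C3 rises to a double bond. C2-N5 is drawn as a triple bond in the reactant and as a double bond in the product. C4-N5 is drawn as a single bond on both sides. In the product `C[C:2]1=[N:5][CH:4]=[C:3](C(C)(C)C)[CH2:6]1` the new ring carries the methyl group on C2, the tert-butyl group on C3, one hydrogen on C4 and two hydrogens on C6, and C4 and N5 are uncharged as drawn.

B3LYP-D3(BJ)/def2-SVP for energies, geometries and harmonic frequencies alike, an ideal gas at 298.15 K and 1 atm; in this class one molecule passes through the saddle point, and barriers count from the reactant at its lowest located minimum. Added here are the changes in zero-point energy and thermal enthalpy and the entropy term, which is minus the temperature times the change in entropy. The barrier goes from 12.6 kcal/mol in electronic energy to 13.3 kcal/mol in free energy: by +0.7 kcal/mol. By itself the entropy term is +1.7 kcal/mol: on one molecule's way to the saddle point, translation and nearly all rotation stay as they were. 66 reactions of the class are counted: their median correction is +0.7 kcal/mol, and four of five run from -0.2 kcal/mol to +1.0 kcal/mol; here it lies inside that range. For a further reaction of the class: its electronic barrier plus 0.7 kcal/mol, margin 0.9 kcal/mol: enough in at least four of five counted reactions. 12.6 kcal/mol plus 0.7 kcal/mol makes 13.3 kcal/mol; computed: 13.3 kcal/mol; the gap, 0.0 kcal/mol, lies inside the margin.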